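`Cl[C:2]1=[CH:7]C[CH:4]=[CH:3]1.O=C[C:1](Br)=[CH2:5]`

Six atoms make up the ring in which the bonds change at the saddle point: C1 and C5 of `C=C(Br)C=O`, and C7, C2, C3 and C4 of `ClC1=CCC=C1`. With labels the step reads `Cl[C:2]1=[CH:7]C[CH:4]=[CH:3]1.O=C[C:1](Br)=[CH2:5]>>O=C[C@@:1]1(Br)[C@@H:4]2C[C@@H:7]([C:2](Cl)=[CH:3]2)[CH2:5]1`. In the five-membered ring of `Cl[C:2]1=[CH:7]C[CH:4]=[CH:3]1`, C2 bears the chlorine and is drawn with a double bond to C7, while C3 is drawn with a double bond to C4; an unlabelled methylene group links C7 and C4. In `O=C[C:1](Br)=[CH2:5]`, C1 bears the bromine and the aldehyde group, and C5 is the methylene end of the double bond.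

The product `O=C[C@:1]1(Br)[CH2:5][C@H:7]2C[C@@H:4]1[CH:3]=[C:2]2Cl` shows what must happen. C7-C5 forms and C4-C1 forms, so the unlabelled methylene group becomes a bridge over the newly closed ring. C2-C3 rises to a double bond. C7-C2 drops to a single bond, C3-C4 drops to a single bond, and C5-C1 drops to a single bond. The transition state located for this step is endo, with the aldehyde partner s-cis. Its geometry, and those of the minima on both sides, were optimised at B3LYP-D3(BJ)/def2-SVP in the gas phase; every other level enters as a single point on these optimised structures.

How high is the barrier, and how does the number depend on the level that is named with it? One convention comes ahead of the energies: what follows is electronic energy at B3LYP-D3(BJ)/def2-SVP in the gas phase wherever nothing else is named, with each barrier counted from the separated molecules. The geometry's own level yields a barrier in electronic energy above the separated molecules at B3LYP-D3(BJ)/def2-SVP in the gas phase that comes to 3.1 kcal/mol. The dispersion term can be taken out of this number by itself: at B3LYP-D3(BJ)/def2-SVP, in electronic energy, the D3(BJ) dispersion term lowers the barrier, counted from the separated molecules, by 10.7 kcal/mol.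

What do the other levels give for the same saddle point? Among the single points, the calculation finds a barrier in electronic energy above the separated molecules at B3LYP/6-31G(d)//B3LYP-D3(BJ)/def2-SVP in the gas phase that comes to 14.0 kcal/mol. Next stands a barrier in electronic energy above the separated molecules at B3LYP/def2-SVP//B3LYP-D3(BJ)/def2-SVP in the gas phase that comes to 13.7 kcal/mol. With the dispersion term kept, there is a barrier in electronic energy above the separated molecules at B3LYP-D3(BJ)/def2-TZVP//B3LYP-D3(BJ)/def2-SVP in the gas phase that comes to 7.5 kcal/mol. The remaining single point has a barrier in electronic energy above the separated molecules at ωB97X-D/def2-TZVP//B3LYP-D3(BJ)/def2-SVP in the gas phase that comes to 11.8 kcal/mol.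

How is the product placed against the two separate molecules? The optimisation level returns a -30.6 kcal/mol reaction energy in electronic energy between the separate, relaxed molecules of the two sides at B3LYP-D3(BJ)/def2-SVP in the gas phase. The single points then provide a -20.8 kcal/mol reaction energy in electronic energy between the separate, relaxed molecules of the two sides at B3LYP/6-31G(d)//B3LYP-D3(BJ)/def2-SVP in the gas phase, and likewise a -20.4 kcal/mol reaction energy in electronic energy between the separate, relaxed molecules of the two sides at B3LYP/def2-SVP//B3LYP-D3(BJ)/def2-SVP in the gas phase. The last two levels supply a -23.3 kcal/mol reaction energy in electronic energy between the separate, relaxed molecules of the two sides at B3LYP-D3(BJ)/def2-TZVP//B3LYP-D3(BJ)/def2-SVP in the gas phase and a -29.5 kcal/mol reaction energy in electronic energy between the separate, relaxed molecules of the two sides at ωB97X-D/def2-TZVP//B3LYP-D3(BJ)/def2-SVP in the gas phase.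

The shifts of the barrier against the geometry's own level come in the same order. Going from B3LYP-D3(BJ)/def2-SVP to B3LYP/6-31G(d)//B3LYP-D3(BJ)/def2-SVP, in electronic energy in the gas phase, raises the barrier, counted from the separated molecules, by 11.0 kcal/mol. Going from B3LYP-D3(BJ)/def2-SVP to B3LYP-D3(BJ)/def2-TZVP//B3LYP-D3(BJ)/def2-SVP, in electronic energy in the gas phase, raises the barrier, counted from the separated molecules, by 4.5 kcal/mol. Going from B3LYP-D3(BJ)/def2-SVP to ωB97X-D/def2-TZVP//B3LYP-D3(BJ)/def2-SVP, in electronic energy in the gas phase, raises the barrier, counted from the separated molecules, by 8.7 kcal/mol.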